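Which bonds change in the rearrangement `Clc1ccccc1[C@@H:3]([CH:1]=[CH2:7])[O:6][C:4]#[N:5]>>Clc1ccccc1/[CH:3]=[CH:1]\[CH2:7][N:5]=[C:4]=[O:6]`, and how high is its barrier?

N5-C7 has to be made and O6-C3 has to be broken. Those are the only two bonds that appear or vanish outright; the four others change order. Read the reactant `[CH2:7]=[CH:1][C@@H:3]([O:6][C:4]#[N:5])c1ccccc1Cl` along its bonds: C7 is doubly bonded to C1, C1 is bonded to C3, C3 to O6, O6 to C4, and C4 is triply bonded to N5. That is an open chain of six atoms with C7 at one end and N5 at the other. The new bond N5-C7 joins the two ends of this chain, while O6-C3, the third of the five bonds along it, breaks. At the saddle point the reacting atoms form a ring of six atoms: C3, O6, C4, N5, C7 and C1, in that order around it.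

The other bonds change in the same step. On the carbon side, C1-C7 drops to a single bond and C3-C1 rises to a double bond. On the heteroatom side, C4-O6 rises to a double bond and N5-C4 drops from a triple to a double bond. The count closes at each atom: O6 loses C3 and gains a second bond to C4; N5 gains C7 and gives up one of its three bonds to C4; C4 stays bonded to O6 and N5; C7 gains N5. No hydrogen moves: C3 and C1 carry one each on both sides of the arrow, and C7 carries two. The chlorophenyl group stays on C3, and none of its ring bonds is among those that change. C3 is a stereocentre in the cyanate as drawn and a doubly bonded carbon in the product `[O:6]=[C:4]=[N:5][CH2:7]/[CH:1]=[CH:3]\c1ccccc1Cl`, where the aryl ring and C7 stand cis across C3-C1 and the isocyanate group sits on the methylene C7.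

No structure was relaxed in a solvent: each number there rests on single points at the gas-phase geometries and is set against the gas phase; energies are electronic, at B3LYP-D3(BJ)/def2-SVP, the barrier counted from the minimum at the reactant end of the path; 0.5 kcal/mol or less counts as about the same. The calculation gives a barrier of 13.7 kcal/mol in the gas phase. The conductor-like model lowers the barrier by 3.2 kcal/mol in acetonitrile and lowers it by 1.6 kcal/mol in toluene. SMD lowers the barrier by 3.6 kcal/mol in acetonitrile and lowers it by 1.9 kcal/mol in toluene. For each solvent the two continuum models, the conductor-like one and SMD, give barriers within 0.5 kcal/mol of each other. By charge is meant the IAO charge. The labelled atoms are, as drawn, C3, C1 and C7 of the allyl unit and O6, C4 and N5 of the cyanate group; at them N5-C7 forms, O6-C3 breaks, C4-O6 and C3-C1 rise to double bonds, C1-C7 drops to a single bond and N5-C4 drops from a triple to a double bond. At the transition state the labelled atoms bear about as much charge, signs aside, as at the reactant end of the path. Of every 100 steps computed alike whose labelled atoms bear about as much charge, signs aside, at the transition state, acetonitrile in the conductor-like model lowers the barrier in 51, leaves it about the same in 33 and raises it in 16: this step is one of the 51 with the lower barrier; in SMD acetonitrile lowers this step's barrier.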